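In `C/[CH:3]=[CH:9]\[N:6]=[C:7](/C)O` the chain runs from C3 through C9 and N6 to C7. C3 carries a methyl group and one hydrogen, and it is drawn with a double bond to C9, which bears one hydrogen. C9 is joined by a single bond to N6, and N6 is drawn with a double bond to C7. C7 carries a methyl group and a hydroxyl group. In the product `C[CH:3]1[CH:9]=[N:6][C:7]1(C)O` the two ends of this chain are joined, so a ring closes. C7-C3 forms as the one new bond. C9-C3 drops to a single bond, C9-N6 rises to a double bond, and C7-N6 drops to a single bond. No bond is broken outright, and the methyl groups and the hydroxyl group stay on the atoms that carried them. At the saddle point the reacting atoms C3, C9, N6 and C7 form a ring of four atoms.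

The saddle point and the minima on both sides of it were optimised at B3LYP-D3(BJ)/def2-SVP; every other level enters as a single point on those structures. How high is the barrier at the level of the optimisation? What do the other two levels give for it, and how far does each number stand from the first? What does the reaction energy come to at each level?

A convention is needed for the energies: what follows is electronic energy at B3LYP-D3(BJ)/def2-SVP in the gas phase wherever nothing else is named, with each barrier counted from the minimum at the reactant end of the path. For the ring closure, keeping the structures of the saddle point and of the minima on both sides as B3LYP-D3(BJ)/def2-SVP gave them, the barrier in electronic energy above the minimum at the reactant end of the path in the gas phase is 47.3 kcal/mol at B3LYP-D3(BJ)/def2-SVP, 47.6 kcal/mol at B3LYP/def2-SVP and 48.2 kcal/mol at M06-2X/def2-TZVP.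

Next come the reaction energies. At the level of the optimisation the calculation gives a reaction energy in electronic energy between the minima at the two ends of the path at B3LYP-D3(BJ)/def2-SVP in the gas phase that comes to 21.3 kcal/mol. With the dispersion term left out it gives a reaction energy in electronic energy between the minima at the two ends of the path at B3LYP/def2-SVP//B3LYP-D3(BJ)/def2-SVP in the gas phase that comes to 21.3 kcal/mol. The third level yields a reaction energy in electronic energy between the minima at the two ends of the path at M06-2X/def2-TZVP//B3LYP-D3(BJ)/def2-SVP in the gas phase that comes to 18.3 kcal/mol.

Now the shifts of the barrier. According to the calculation, at B3LYP-D3(BJ)/def2-SVP, in electronic energy, the D3(BJ) dispersion term moves the barrier, counted from the minimum at the reactant end of the path, by 0.3 kcal/mol, which counts as about the same. For the remaining level, set against B3LYP-D3(BJ)/def2-SVP, M06-2X/def2-TZVP//B3LYP-D3(BJ)/def2-SVP moves the barrier, counted from the minimum at the reactant end of the path, by 0.9 kcal/mol, which counts as about the same, both in electronic energy in the gas phase.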